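`CC(=O)O[C:1](=[CH2:7])[CH2:9][N+:6](C)(C)[O-:2]`

Take the bonds that have to be made and broken, C7-O2 and C9-N6, and find them in this reaction: `CC(=O)O[C:1](=[CH2:7])[CH2:9][N+:6](C)(C)[O-:2]>>CC(=O)O[C:1]([CH2:7][O:2][N:6](C)C)=[CH2:9]`. As drawn, from left to right, this step is a [2,3]-Meisenheimer rearrangement of an allylic amine oxide. What is the reactant? N6 has four neighbours: two methyl groups, O2 with a formal negative charge, and the methylene carbon C9. N6 itself bears the formal positive charge. From C9 you go on to C1, and C1 is joined by a double bond to the methylene end C7. What else is on C1? An acetate group, bound through its ester oxygen. Now make the changes yourself. C7-O2 forms, and it links the methylene end to the oxygen of the amine oxide. C9-N6 breaks, and that takes C9 off the nitrogen. C7-C1 drops to a single bond. C1-C9 rises to a double bond, and C9 is now the methylene end. And what does the product hold? There, O2 stands between C7 and N6, N6 has three neighbours, O2 and the two methyl groups, and neither atom bears a formal charge. The level is B3LYP-D3(BJ)/def2-SVP throughout, and the kind of energy is electronic; every barrier is taken from the reactant at its lowest located minimum; no structure was relaxed in a solvent model: each such model acts on the gas-phase geometries as they are. For this step the calculation gives a barrier of 20.5 kcal/mol in a conductor-like polarizable continuum model of acetonitrile and of 19.9 kcal/mol in the SMD (solvation model based on density) continuum model of acetonitrile; that makes a shift of -0.6 kcal/mol. In the class as counted, 89 steps, eight of ten shifts lie from -1.5 kcal/mol to -0.8 kcal/mol, around a median of -1.0 kcal/mol; this step is not one of the counted; it lies above that span. Turning to a further step of this class, to get the barrier in the SMD model of acetonitrile, take 1.0 kcal/mol off the one in the conductor-like model of acetonitrile, the margin being 0.5 kcal/mol, the span's greatest distance from the median; that margin is on the change of model alone. Worked through for this step, 20.5 kcal/mol less 1.0 kcal/mol equals 19.5 kcal/mol, while the SMD model of acetonitrile gives 19.9 kcal/mol, and that leaves 0.4 kcal/mol, inside the margin; without the 1.0 kcal/mol of the rule the gap is 0.6 kcal/mol; a step past the span's end nearer the median may still be inside the margin, which goes by the longer side. On the same geometries the more reliable ωB97M-V/def2-TZVP puts this step's gas-phase barrier 11.5 kcal/mol higher than B3LYP-D3(BJ)/def2-SVP does.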